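Let us begin with what the forecaster could see and what it could not. It could see the structures, the bonds that change, the level and the medium; it could see no number from the calculation.

Here is the step on our board: `CC(=O)OC[C:4]#[C:1][CH2:2][O:7][S:5]C>>CC(=O)OC[C:4]([S@:5](C)=[O:7])=[C:1]=[CH2:2]`. The step drawn here, read from left to right, is a [2,3]-sigmatropic rearrangement of a propargylic sulfenate to an allenyl sulfoxide.

Let us read the left side atom by atom. A methyl group sits on S5, S5 is bonded to O7, O7 to the methylene carbon C2, and C2 to C1. C1 is joined to C4 by the triple bond, and C4 carries a second methylene, which bears the ester group. On the right side S5 sits on C4 and keeps O7 as the sulfoxide oxygen, while C4, C1 and C2 make up the allene. So C4-S5 forms and C2-O7 breaks. C1-C2 rises to a double bond, as does O7-S5, and C4-C1 goes from triple to double. S5, O7, C2, C1 and C4 are the five atoms of the ring we have to imagine at the transition state, and the methyl and ester groups lie outside it.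

Now the forecaster's road. The forecaster reasoned that electrons would move around this cycle with no charges separating. It reasoned that this should keep the barrier down. The forecaster thought the sulfenate linkage would become a sulfoxide with a much stronger sulfur-oxygen bond. It concluded that the step should run strongly downhill. Such a step would have its transition state on the reactant side, so the forecaster judged the position early. The forecaster expected C2-O7 to be stretched at that point, and it expected C4-S5 to be still long. It reasoned that the soft, diffuse lone pair on sulfur would let bonding to C4 begin from far away.

We turn now to the calculation, and to the bond that breaks. The optimised reactant has a C2-O7 distance of 1.42 Å at the reactant end of the path. The saddle point has a C2-O7 distance of 1.84 Å at the transition state. The forecast of 1.95 Å for C2-O7 turned out 0.11 Å too long, which counts as a hit.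

Next comes the bond that forms, read from the product side. The optimised product has a C4-S5 distance of 1.86 Å at the product end of the path. The saddle point places the same pair of atoms at a C4-S5 distance of 2.16 Å at the transition state. Concerning this distance, the forecast of 2.40 Å for C4-S5 turned out 0.24 Å too long.

We need one convention on the board: the charges are IAO charges and the bond orders are of Wiberg's kind, in the IAO basis, at B3LYP-D3(BJ)/def2-SVP. The saddle point carries a bond order of 0.51 for C4-S5 at the transition state and a bond order of 0.51 for C2-O7. Around the rest of the ring we read a bond order of 1.41 for C1-C2, a bond order of 1.09 for O7-S5 and a bond order of 2.18 for C4-C1. How far have the two drawn bonds come? C4-S5 stands at 66% of its change in bond order, and C2-O7 stands at 48% of its change in bond order. On average the two forming and breaking bonds stand at 57% of their change in bond order, with a synchronicity of 0.84 at the transition state. At the transition state, C2-O7 is less advanced than C4-S5. As for where the saddle point stands on the path, the blind forecast that the transition state would be early does not hold: the transition state is central. Along the path the bonds change in one stage.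

That leaves the energies. The setting, unless another is named: electronic energy, ωB97M-V/def2-TZVP//B3LYP-D3(BJ)/def2-SVP, the gas phase, with a barrier measured from the minimum at the reactant end of the path. For the step as a whole the calculation has a reaction energy that comes to -2.2 kcal/mol in electronic energy between the minima at the two ends of the path at ωB97M-V/def2-TZVP//B3LYP-D3(BJ)/def2-SVP in the gas phase. At this level the step is less downhill than the forecaster expected. Then the climb itself: keeping the structures of the saddle point and of the minima on both sides as B3LYP-D3(BJ)/def2-SVP gave them, the barrier in electronic energy above the minimum at the reactant end of the path in the gas phase is 20.8 kcal/mol at B3LYP-D3(BJ)/def2-SVP, 20.6 kcal/mol at PBE0-D3(BJ)/def2-SVP, 23.7 kcal/mol at ωB97X-D/6-311+G(d,p), 20.4 kcal/mol at ωB97X-D/def2-TZVP and 20.1 kcal/mol at ωB97M-V/def2-TZVP. The blind forecast of 22.0 kcal/mol for the barrier in electronic energy above the minimum at the reactant end of the path at ωB97M-V/def2-TZVP//B3LYP-D3(BJ)/def2-SVP in the gas phase turned out 1.9 kcal/mol too high, which counts as a hit.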